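Put yourself in the forecaster's seat, with nothing but two drawings in front of you. The forecaster thought at once of a migration within one molecule: a carbon would leave an oxygen and settle on a nitrogen two atoms away.

Let us read the drawings ourselves before we go on. The reactant is `C/[N:6]=[C:1](\C)[O:8][C:9](=O)O`. C1 carries a methyl group, a double bond to N6 and a single bond to O8. N6 has a methyl group of its own. O8 is tied to C9, and C9 bears a carbonyl oxygen and a hydroxyl group. The product is `C[N:6]([C:9](=O)O)[C:1](C)=[O:8]`. What has to happen? C9-N6 forms. C9-O8 breaks. C1-O8 rises to a double bond, and C1-N6 drops to a single bond. The reacting atoms N6, C1, O8 and C9 close a ring of four atoms at the transition state.

Now back to the forecaster. It reasoned that the lone pair on N6 would attack C9 while the bond from C9 to O8 stretched. The forecaster judged the product to be the more stable side, so it expected energy to be released. It reasoned all the same that a ring of four atoms would force awkward angles on the migrating carbon. It also thought that the nitrogen would have to approach along a poor trajectory, so the climb was expected to be costly. How would the saddle point look? The forecaster pictured C9 roughly midway between O8 and N6, with both partial bonds expected to be stretched. Since energy was expected to be released, the forecaster reasoned that bond making would trail bond breaking, so that the contact to nitrogen should be the longer of the two. As for the place of the saddle point on the path, the forecaster concluded that it would be central.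

So much for the view from the drawings. You now want the geometry. Start with the new bond. The optimised saddle point has C9-N6 at 1.87 Å at the transition state, and the same bond ends as C9-N6 at 1.45 Å at the product end of the path. For this distance, the blind forecast of 1.95 Å for C9-N6 at the transition state is 0.08 Å longer than the calculated value and counts as a hit.

And the bond that goes? It starts as C9-O8 at 1.36 Å at the reactant end of the path, and the saddle point has C9-O8 at 1.74 Å at the transition state. The forecast of 1.85 Å for C9-O8 is 0.11 Å longer than the calculated value and counts as a hit.

Lengths tell you where the atoms are. How far have the bonds themselves changed? You need a definition here: by bond order is meant the Wiberg bond order in the IAO basis, by charge the IAO charge, at B3LYP-D3(BJ)/def2-SVP. By that count, C9-N6 has made 43% of its change in bond order at the transition state, and C9-O8 has made 53% of its change in bond order. On average the two forming and breaking bonds stand at 48% of their change in bond order. The other two bonds of the ring are found as C1-O8 with a bond order of 1.26 and C1-N6 with a bond order of 1.57. The calculation also assigns a synchronicity of 0.90 at the transition state, and along the path C9-O8 and C9-N6 change together. About the course as a whole, the path runs in two stages through a single transition state, with no minimum between them. Where on the path does that put the saddle point? On that question, the blind forecast that the transition state would be central holds: the saddle point is central.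

What about the charges in the ring? The migrating carbon goes from a charge of 0.67 e on C9 at the reactant end of the path to a charge of 0.63 e on C9 at the transition state. The oxygen goes from a charge of -0.36 e on O8 at the reactant end of the path to a charge of -0.44 e on O8 at the transition state. The nitrogen goes from a charge of -0.26 e on N6 at the reactant end of the path to a charge of -0.27 e on N6 at the transition state.

Only the energies remain. A word on the convention comes before them: barriers are counted from the minimum at the reactant end of the path; unless something else is named they are given in electronic energy, in the gas phase, at ωB97M-V/def2-TZVP//B3LYP-D3(BJ)/def2-SVP. Across the whole step the calculation finds a reaction energy in electronic energy between the minima at the two ends of the path at ωB97M-V/def2-TZVP//B3LYP-D3(BJ)/def2-SVP in the gas phase that comes to -24.7 kcal/mol. How high is the climb to the four-atom ring? The computed path has a 23.2 kcal/mol barrier in electronic energy above the minimum at the reactant end of the path at ωB97M-V/def2-TZVP//B3LYP-D3(BJ)/def2-SVP in the gas phase. Set against that number, the blind forecast of 32.0 kcal/mol for the barrier in electronic energy above the minimum at the reactant end of the path at ωB97M-V/def2-TZVP//B3LYP-D3(BJ)/def2-SVP in the gas phase lies 8.8 kcal/mol over the calculated value.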